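As drawn, `CC[C:2]#[N+:6][N-:4]C.COC(=O)[C:7]#[N:3]>>CC[c:2]1[n:6][n:4](C)[c:7](C(=O)OC)[n:3]1` bears an ethyl group on C2, a methyl group on N4 and a methyl ester group on C7, the ester joined through its carbonyl carbon. N6 and N3 carry no group at all. Those five atoms are the ones the drawing labels, and every group on them stands in the starting structures as well as in the product.

As drawn, from left to right, this step is a 1,3-dipolar cycloaddition of a nitrile imine to a nitrile.

What does each starting molecule look like? In `CC[C:2]#[N+:6][N-:4]C` the three atoms of the reacting chain run C2, N6, N4. C2 is triply bonded to N6, N6 is singly bonded to N4, and the formal charges sit on the two nitrogens: plus on N6, the middle atom, and minus on N4, the end atom. In `COC(=O)[C:7]#[N:3]` the reacting unit is the cyano group, with C7 triply bonded to N3. N3 is the open end of that molecule, and C7 links it to the ester group.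

Which new bonds join the two molecules? Two bonds form. C2-N3 forms between the ethyl-bearing carbon and the bare nitrogen of the cyano group. N4-C7 forms between the methyl-bearing nitrogen and the ester-bearing carbon.

What happens to the bonds already there? No atom leaves either molecule, and the drawing marks no bond as broken. C2-N6 is drawn triple in the reactant and stands as a ring bond in the product. N3-C7 is likewise drawn triple in the nitrile and stands as a ring bond in the product.

What does the product look like? `CC[c:2]1[n:3][c:7](C(=O)OC)[n:4](C)[n:6]1` holds a five-membered ring of two carbons and three nitrogens. Going round it, the atoms run C2, N6, N4, C7, N3 and then back to C2. N4 and N6 stay bonded to each other, and the formal charges of the chain are gone from the drawing. The methyl group on N4 and the ester group on C7 stand on neighbouring ring atoms, while N3 lies between the two ring carbons, C2 and C7.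

At B3LYP-D3(BJ)/def2-SVP in the gas phase: electronic energies, counted from the complex of the two partners; a bond's progress is the share made of its change in Wiberg bond order between the path's two ends. 8.8 kcal/mol is the barrier, -82.4 kcal/mol the reaction energy. At the saddle point C2-N3 measures 2.17 Å (bond order 0.25) and N4-C7 measures 2.25 Å (bond order 0.22). 18%: so far, on the mean, the two forming bonds have come at the saddle point; over 63 steps of the class, computed alike, the median is 17%, and the middle eight tenths run from 16% to 18%: this step lies at the upper edge of that span, within a point of its end. These steps split at their median reaction energy, -79.2 kcal/mol: the more downhill half has its saddle points at a median of 17%, the other half at 17%: within a point of each other: in this class the two halves do not part; this step is of the more downhill half. Its class beside two others computed alike, in the order of their median reaction energies; each gives that median and the median of how far the bonds have come at the saddle points: this step's class, 63 steps: -79.2 kcal/mol, 17%; a 1,3-dipolar cycloaddition of a nitrile oxide to an alkene, 1,493 steps: -34.6 kcal/mol, 26%; a [3,3]-sigmatropic shift of an allylic azide (Winstein rearrangement), 72 steps: +3.5 kcal/mol, 52%. Eight of ten or more of the steps of this step's class keep within one point of its median; allow for as much on a next step of the class. At the more reliable ωB97M-V/def2-TZVP the median reaction energy for the 1,3-dipolar cycloaddition of a nitrile oxide to an alkene would be about -45 kcal/mol in place of -34.6 kcal/mol.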